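The question is how high the barrier of the rearrangement `C1[CH2:7][CH:9]1[C:2]#[CH:8]>>C1[CH2:7][CH:8]=[C:2]=[CH:9]1` lies and where this step stands among the steps of its class. The bond C8-C7 has to be made and the bond C9-C7 has to be broken, and C8-C2 and C2-C9 change their order. A class means here the same pattern of bonds that form, break or change their order, between the same elements; its members are steps of two public data sets, computed anew.

The reactant is ethynylcyclopropane, an uncharged hydrocarbon of five carbon atoms and six hydrogen atoms with no heteroatom. Its three-membered ring consists of C7, C9 and one unlabelled methylene carbon. C7 is a methylene carbon with two hydrogens. C9 is the ring carbon with one hydrogen, and it carries the ethynyl group through C2. C2 bears no hydrogen, and C8 is the terminal alkyne carbon, with H8 as its hydrogen. Beyond these hydrogens, the reacting atoms bear no substituent.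

In the step, C7 moves from C9 to C8: the three-membered ring opens and the new bond stands at the alkyne terminus. C8-C2, a triple bond as drawn, drops to a double bond. C2-C9, a single bond as drawn, rises to a double bond. H8 stays on C8, and the unlabelled methylene carbon stays bonded to both C7 and C9. At the saddle point four of the five named atoms form a ring, and a bond that changes only in its computed order lies outside it. The product is an isomer of the reactant with a five-membered ring of the unlabelled carbon, C7, C8, C2 and C9, and an allene unit inside that ring: C2 now bears two double bonds and no hydrogen, C8 bears H8 and C7, and C9 bears its one hydrogen and the unlabelled carbon.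

On geometries from B3LYP-D3(BJ)/def2-SVP throughout: electronic energies in the gas phase, with barriers from the minimum at the reactant end of the path. At B3LYP/def2-SVP this step's barrier is 80.2 kcal/mol, at B3LYP-D3(BJ)/def2-SVP 79.3 kcal/mol: a move by -0.9 kcal/mol. Its class, 32 steps computed alike, has a median of -0.9 kcal/mol for that change, with eight of ten from -1.7 kcal/mol to -0.5 kcal/mol: this step lies inside that span. For a next step of this class computed alike: add the class's median to the barrier at B3LYP/def2-SVP and allow for 0.8 kcal/mol: in eight of ten or more of these steps the sum lay that near the barrier at B3LYP-D3(BJ)/def2-SVP. On this step itself 80.2 kcal/mol with the median added gives 79.3 kcal/mol, 0.0 kcal/mol from the 79.3 kcal/mol at B3LYP-D3(BJ)/def2-SVP: within that allowance; without the median added the miss is 0.9 kcal/mol; this step is itself among the 32 steps counted.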